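`Fc1ccccc1[C@:4]12O[C@H:5]([CH:9]=[CH:2]1)[C:6](C(F)(F)F)=[C:8]2C(F)(F)F`

The question is which bonds change in this step, what sits at its reacting atoms, and what allowance its barrier needs between two kinds of calculation. As drawn, the bridgehead C4 carries an ortho-fluorophenyl group, the bridgehead C5 carries a hydrogen, C6 and C8 each carry a trifluoromethyl group, and C2 and C9 each carry a hydrogen. The reaction is `Fc1ccccc1[C@:4]12O[C@H:5]([CH:9]=[CH:2]1)[C:6](C(F)(F)F)=[C:8]2C(F)(F)F>>Fc1ccccc1-[c:4]1o[cH:5][cH:9][cH:2]1.FC(F)(F)[C:6]#[C:8]C(F)(F)F`. The step drawn here, read from left to right, is a retro-Diels-Alder loss of an alkyne from a 7-oxanorbornadiene to a furan.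

The reactant is a bicycle with C4 and C5 as its bridgeheads. Three bridges link them: the ring oxygen, the two-carbon bridge C2-C9 with its double bond, and the two-carbon bridge C6-C8 with its double bond. The six carbons C4, C2, C9, C5, C6 and C8 make up a six-membered ring, and the oxygen spans that ring between C4 and C5. C4 is bonded to the oxygen, C2, C8 and the aryl ring, so it bears no hydrogen. C5 is bonded to the oxygen, C9, C6 and its hydrogen. The two bonds that break are C4-C8 and C5-C6, the single bonds that tie the C6-C8 bridge to the bridgeheads. Both carbon-oxygen bonds of the oxygen bridge stay in place. In the furan `Fc1ccccc1-[c:4]1[cH:2][cH:9][cH:5]o1`, C4-C2 rises to a double bond, C9-C5 rises to a double bond, and C2-C9 drops to a single bond, with the aryl ring still on C4. The alkyne `FC(F)(F)[C:6]#[C:8]C(F)(F)F` has C6-C8 as its triple bond, with a trifluoromethyl group at each end.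

On geometries from B3LYP-D3(BJ)/def2-SVP throughout: electronic energies in the gas phase, with barriers from the reactant at its lowest located minimum. This step's barrier is 30.6 kcal/mol at M06-2X/def2-TZVP and 35.2 kcal/mol at ωB97M-V/def2-TZVP: it moves by +4.6 kcal/mol. The 153 steps of its class computed alike show +3.8 kcal/mol in the median for that change, eight of ten between +3.4 kcal/mol and +4.3 kcal/mol: this step lies over the upper end of that span. Add the class's median to a barrier at M06-2X/def2-TZVP: in eight of ten or more of these steps the sum lay within 0.5 kcal/mol of the barrier at ωB97M-V/def2-TZVP; on a next step of the class allow for as much. On this step itself 30.6 kcal/mol with the median added gives 34.4 kcal/mol, 0.8 kcal/mol from the 35.2 kcal/mol at ωB97M-V/def2-TZVP: outside that allowance.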